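`C1CC1[N+:5](=[CH2:2])[O-:8].C[C:6]1=[CH:9]C1`

The new bonds to make are C2-C6 and O8-C9, and C2-N5 and C6-C9 each drops to a single bond, in the reaction `C1CC1[N+:5](=[CH2:2])[O-:8].C[C:6]1=[CH:9]C1>>C[C@@:6]12C[C@@H:9]1[O:8][N:5](C1CC1)[CH2:2]2`. The step drawn here, read from left to right, is a 1,3-dipolar cycloaddition of a nitrone to an alkene. The ring that holds the reacting double bond sits under the dipole's middle atom, and the group on that ring's reacting carbon points away from that atom.

The left side holds two molecules. In the nitrone, N5 is double-bonded to the methylene carbon C2 and single-bonded to O8, with a formal plus charge on N5 and a formal minus charge on O8. N5 also carries a cyclopropyl group. The partner is a cyclopropene: a three-membered carbon ring with its double bond between C6 and C9 and a methylene group as the third ring member. C6 bears a methyl group, and C9 bears one hydrogen.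

The right side holds one neutral bicyclic molecule. Its five-membered ring runs through C2, C6, C9, O8 and N5, and it shares the C6-C9 edge with the three-membered ring. C2 is now a ring methylene between N5 and C6. C6 has four carbon neighbours: the methyl carbon, C2, C9 and the methylene of the small ring. C9 has its hydrogen, O8, C6 and that same methylene. The drawing fixes the configuration at C6 and at C9.

A reaction energy is the difference between the separate, relaxed molecules of the two sides; both levels are run on one set of geometries, from B3LYP-D3(BJ)/def2-SVP; electronic energies in the gas phase are used throughout. From B3LYP-D3(BJ)/def2-SVP to B3LYP-D3(BJ)/def2-TZVP this step's reaction energy goes from -51.1 kcal/mol to -45.2 kcal/mol, a shift of +5.9 kcal/mol. For this class (482 counted steps), the same change of level shifts the reaction energy by +7.3 kcal/mol in the median, by +6.2 kcal/mol to +8.4 kcal/mol in eight of ten; this step, not one of those counted, lies under that span. On a further step of the class, the reaction energy at B3LYP-D3(BJ)/def2-TZVP is estimated as the one at B3LYP-D3(BJ)/def2-SVP plus 7.3 kcal/mol; 1.1 kcal/mol is the margin, that span's farthest reach from its median; such a margin covers the move from one level to the other and says nothing of the error left at the second. This step by the rule: -51.1 kcal/mol plus 7.3 kcal/mol comes to -43.8 kcal/mol, against -45.2 kcal/mol at B3LYP-D3(BJ)/def2-TZVP, 1.4 kcal/mol away, outside the margin. B3LYP-D3(BJ)/def2-TZVP puts this step's reaction energy too high: on the same geometries ωB97M-V/def2-TZVP gives -55.8 kcal/mol.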